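In the reaction `CC(C)C[C:10]([C:9](C)=[O:3])=[C:5]=[O:4].FC(F)(F)[CH:2]=[O:7]>>CC(C)C[C:10]1=[C:9](C)[O:3][C@@H:2](C(F)(F)F)[O:7][C:5]1=[O:4]`, C10 carries an isobutyl group, C9 next to it carries a methyl group, and C2 carries a hydrogen atom and a trifluoromethyl group.

The step drawn here, read from left to right, is a [4+2] cycloaddition of an alpha-oxoketene with a carbonyl compound to a 1,3-dioxin-4-one.

The left side holds two molecules. The alpha-oxoketene `C[C:9](=[O:3])[C:10](=[C:5]=[O:4])CC(C)C` has C5 double-bonded to O4 and to C10, and C10 is single-bonded to C9, the carbon of an acetyl group whose oxygen is O3. The aldehyde `[O:7]=[CH:2]C(F)(F)F` has C2 double-bonded to O7. The right side holds one molecule, `CC1=C(CC(C)C)C(=O)O[C@H](C(F)(F)F)O1`, with a six-membered ring of four carbons and two oxygens.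

Two bonds are new on the product side. O3-C2 forms, joining the acetyl oxygen to the aldehyde carbon, and C5-O7 forms, joining the central ketene carbon to the aldehyde oxygen. No pair of atoms bonded on the left is drawn apart on the right, and the remaining changes lie in the bond orders as drawn. O3-C9 drops to a single bond, C10-C5 drops to a single bond, and C2-O7 drops to a single bond. C9-C10 rises to a double bond and lies in the ring. On the product side, C5 is the ring's carbonyl carbon, bonded to C10 and O7 within the ring and to O4 outside it. C2 lies between O3 and O7 and is drawn with a defined configuration.

All energies are electronic energies in the gas phase; reaction energies are differences between the separate, relaxed molecules of the two sides; the two levels differ in how the energy is computed, not in the structures: the geometries are those of B3LYP-D3(BJ)/def2-SVP. The reaction energy of this step is -30.1 kcal/mol at B3LYP/def2-SVP, -37.3 kcal/mol at B3LYP-D3(BJ)/def2-SVP; the shift is -7.2 kcal/mol. Among the 473 steps counted for this class, the median shift is -6.1 kcal/mol and eight of ten fall between -7.6 kcal/mol and -4.3 kcal/mol; this step, one of those counted, lies inside that span. As to a further step of the class, the class's rule gives that step's reaction energy at B3LYP-D3(BJ)/def2-SVP as the one at B3LYP/def2-SVP less 6.1 kcal/mol, allowing 1.8 kcal/mol (how far that span reaches from its median); the margin is on the shift between the two levels alone, not on how accurate either level is. On this step: -30.1 kcal/mol less 6.1 kcal/mol gives -36.2 kcal/mol; the value computed at B3LYP-D3(BJ)/def2-SVP is -37.3 kcal/mol; the two values lie 1.1 kcal/mol apart, inside the margin.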